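For the step `c1(C[CH:3]CNC(c2cccc(-c3cc4c(nc3)[nH]c(n4C)=O)c2)=O)ccccc1.[CH2:7]=[CH:5]C(=O)OC>>c1(cccc(C(NC[C@H:3]([CH2:7][CH:5]C(=O)OC)Cc2ccccc2)=O)c1)-c1cc2n(C)c([nH]c2nc1)=O`, how long is the forming bond at the saddle point, and how large is the barrier?

C3 is the radical carbon and carries one hydrogen. It sits between two methylene groups: one leads to the amide nitrogen, the other to the phenyl ring. C7 is the terminal methylene carbon of the alkene, and its neighbour C5 bears the ester group. One new bond forms, C3-C7, and C7-C5 turns into a single bond. In the product C5 is the radical carbon, next to the ester group. What happens here is an addition of a carbon radical to an alkene with an acceptor group.

The forecaster reasoned that the radical at C3 would stay fairly nucleophilic. Its singly occupied orbital should interact well with the low-lying acceptor orbital of the alkene. From polar charge transfer and the exchange of a pi bond for a sigma bond, one would expect an early transition state with a small intrinsic barrier. The forecaster concluded that an early transition state would have a long forming bond. The forecaster assumed that the large substrate would hold the acrylate by weak binding. Part of that binding should be lost at the radical centre, which should raise the barrier slightly.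

In the reactant the alkene shows a C7-C5 separation of 1.33 Å at the path's start. The optimised transition state has C3-C7 measuring 2.36 Å at the saddle and C7-C5 at 1.35 Å at the transition state. The guess of 2.32 Å for C3-C7 is 0.04 Å shorter than the calculated value.

For the energies, numbers mean gas-phase electronic energy, counted from the two partners' complex. Both energies and geometries were computed with OrbMol v2 (a neural network potential). This step has a 5.7 kcal/mol barrier. The blind guess of 7.0 kcal/mol for the barrier lies 1.3 kcal/mol over the calculated value. A single arrangement and conformer of the partners was followed, and a lower one may exist.

The product shows C3-C7 measuring 1.55 Å at the end of the path and C7-C5 at 1.48 Å in the path's last minimum. The step comes with a reaction energy that comes to -25.6 kcal/mol between the path's two minima. The potential imitates ωB97M-V with def2-TZVPD. Not drawn is a hydrogen bond at the start and at the saddle point, from a hydrogen on nitrogen of the substrate to a carbonyl oxygen of the methyl acrylate.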